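Before any number is believed, the bonds have to be named. In `[CH:5](=[O:9])[CH2:2][CH2:6][NH2:3]` three bonds break: C5-H5 breaks, C6-N3 breaks, and C2-C5 breaks. One bond forms: N3-H5 forms, and with it the aldehyde hydrogen ends up on the amine nitrogen. C6-C2, drawn single in the reactant, rises to a double bond in the product, and C5-O9, drawn double, is drawn triple afterwards. The chain thus falls apart into three molecules: `[C-]#[O+]`, `C=C` and `N`.

What does the saddle point look like? Five of the six named atoms form a ring there, namely N3, H5, C5, C2 and C6. O9 stands outside that ring, attached to C5.

What must be known before an energy means anything? The level, the medium, the kind of energy and the starting point of the count. On that matter, what follows is electronic energy at B3LYP-D3(BJ)/def2-SVP in the gas phase wherever nothing else is named, with each barrier counted from the minimum at the reactant end of the path. The saddle point and the minima on both sides of it were optimised at that level; each further level is a single point on those geometries.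

How high is the barrier for breaking three bonds in one step? At the geometry's own level the calculation finds a 65.7 kcal/mol barrier in electronic energy above the minimum at the reactant end of the path at B3LYP-D3(BJ)/def2-SVP in the gas phase. What remains when the dispersion term is left off? The single points then yield a 66.2 kcal/mol barrier in electronic energy above the minimum at the reactant end of the path at B3LYP/def2-SVP//B3LYP-D3(BJ)/def2-SVP in the gas phase. And what does the third level say of the same saddle point? Its answer is a 69.5 kcal/mol barrier in electronic energy above the minimum at the reactant end of the path at M06-2X/def2-TZVP//B3LYP-D3(BJ)/def2-SVP in the gas phase.

Where do the three fragments lie against the reactant? The geometry's own level has a reaction energy of 22.2 kcal/mol in electronic energy between the minima at the two ends of the path at B3LYP-D3(BJ)/def2-SVP in the gas phase. Next stands a reaction energy of 20.2 kcal/mol in electronic energy between the minima at the two ends of the path at B3LYP/def2-SVP//B3LYP-D3(BJ)/def2-SVP in the gas phase. The third entry is a reaction energy of 16.6 kcal/mol in electronic energy between the minima at the two ends of the path at M06-2X/def2-TZVP//B3LYP-D3(BJ)/def2-SVP in the gas phase.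

How large are the shifts in the barrier against the geometry's own level? As for the dispersion term, at B3LYP-D3(BJ)/def2-SVP, in electronic energy, the D3(BJ) dispersion term moves the barrier, counted from the minimum at the reactant end of the path, by 0.5 kcal/mol, which counts as about the same. As for the third level, in electronic energy in the gas phase, the change from B3LYP-D3(BJ)/def2-SVP to M06-2X/def2-TZVP//B3LYP-D3(BJ)/def2-SVP raises the barrier, counted from the minimum at the reactant end of the path, by 3.8 kcal/mol.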